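`COc1cccc([C:5]2=[C:1](C(F)(F)F)[CH2:4][C:2](=[O:7])[CH2:3]2)c1>>COc1cccc([C:5]([C:1](C(F)(F)F)=[CH2:4])=[CH2:3])c1.[C-:2]#[O+:7]`

`N#CC[C:5]1=[C:1](C(F)(F)F)[CH2:4][C:2](=[O:7])[CH2:3]1>>N#CC[C:5]([C:1](C(F)(F)F)=[CH2:4])=[CH2:3].[C-:2]#[O+:7]`

As drawn, from left to right, either reaction is a cheletropic loss of carbon monoxide from a cyclic ketone to a diene.

One change separates the two structures: the group on C5. In the 3-methoxyphenyl member, that group is a benzene ring with a methoxy group meta to the ring carbon bonded to C5. In the cyanomethyl member, it is a methylene carbon bearing a cyano group. The rest of the reactant is shared. Each reactant has a five-membered all-carbon ring, running C1, C4, C2, C3, C5 and back to C1. C2 is the ketone carbon, double-bonded to O7 and flanked by the methylene carbons C4 and C3. C1 and C5 share the ring's double bond, and C1 carries a trifluoromethyl group.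

In both reactions, C4-C2 and C3-C2 break, and the drawing shows no new bond between atoms that were apart. C2 departs with O7, and C2-O7 is drawn as the triple bond of carbon monoxide. In the remaining chain, C4-C1 rises to a double bond, C5-C3 rises to a double bond, and C1-C5 drops to a single bond. C5 is an end of neither breaking bond, but it is bonded directly to C3, which loses its bond to C2. The changed group therefore stands one atom away from a breaking bond. Each reaction gives carbon monoxide and an open-chain diene with C4 and C3 as its methylene ends.

The zero of both barriers is the reactant at its lowest located minimum; the barriers are given at B3LYP-D3(BJ)/def2-SVP, in the gas phase, all of them; both kinds of energy are computed on one set of geometries, optimised at B3LYP-D3(BJ)/def2-SVP, with the harmonic frequencies from there; gaps of 1.0 kcal/mol or less are left uncalled; a free energy here means 298.15 K and an ideal gas at 1 atm for every molecule.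

In electronic energy, the 3-methoxyphenyl member has a barrier of 55.9 kcal/mol and the cyanomethyl member one of 53.7 kcal/mol; the cyanomethyl member's is the lower by 2.2 kcal/mol.

In free energy one finds a barrier of 53.1 kcal/mol for the 3-methoxyphenyl member and of 51.7 kcal/mol for the cyanomethyl member: the two lie 1.4 kcal/mol apart, and the cyanomethyl member has the lower barrier.

Between electronic energy and free energy the two barriers move by -2.8 kcal/mol (the 3-methoxyphenyl member) and -2.0 kcal/mol (the cyanomethyl member); the gap, the cyanomethyl member's barrier less the 3-methoxyphenyl member's, goes from -2.2 kcal/mol to -1.4 kcal/mol: a move of 0.8 kcal/mol.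

Taking the counted pairs of the class together, 320 pairs of 264 reactions, a gap moves by 0.3 kcal/mol in the median where a barrier moves by 3.0 kcal/mol (sizes alone), and by 0.8 kcal/mol or less in eight pairs of ten; the order that is called in electronic energy, in 131 pairs, stands in free energy in 111, is turned round in none and is too close to call in 20; this pair is among those counted.

As for a further pair of this class, carry the gap over from electronic energy to free energy unchanged and allow 0.8 kcal/mol, which covers eight cases of ten; against a gap's 0.3 kcal/mol, a barrier's own median move is 3.0 kcal/mol: twice as much or more; the 0.8 kcal/mol comes from the spread of the gaps' moves and says nothing of the error of the harmonic treatment.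

Worked on this pair: a move of 0.8 kcal/mol, within the allowance of 0.8 kcal/mol; and the order stands: the lower barrier is the cyanomethyl member's in electronic energy and in free energy.

How often such an estimate holds was counted on some computed cases of the class; for further cases it may hold less often.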